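Bonds to track in `CC(=O)OC[C@:9]12[CH:6]=[CH:8][C@H:2]([CH2:11][CH2:7]1)[C:3](C#N)=[C:4]2C#N>>CC(=O)OC[c:9]1[cH:6][cH:8][cH:2][c:3](C#N)[c:4]1C#N.[CH2:11]=[CH2:7]`: C9-C7 and C2-C11 are the two that break, C11-C7 rises to a double bond, and C9-C6, C9-C4, C8-C2 and C2-C3 gain double-bond character. The step drawn here, read from left to right, is a retro-Diels-Alder loss of an alkene from a bicyclooctadiene to an arene.

The reactant `CC(=O)OC[C@:9]12[CH:6]=[CH:8][C@H:2]([CH2:11][CH2:7]1)[C:3](C#N)=[C:4]2C#N` is a bridged bicycle with two bridgehead carbons, C9 and C2, linked by three two-carbon bridges: C6 and C8 joined by a double bond, C3 and C4 joined by a double bond, and C7 and C11, two methylene groups joined by a single bond. C6-C8 and C3-C4 are the drawn double bonds of the reactant; each becomes a bond of the benzene ring in the product. C9 is quaternary: it carries the acetoxymethyl group, a methylene joined through oxygen to an acetyl group, and it is bonded to C6, C4 and C7. C2 carries a hydrogen and is bonded to C8, C3 and C11. C3 and C4 each carry a cyano group, and C6 and C8 each carry a hydrogen.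

The C7 and C11 bridge leaves as ethene, `C=C`. What remains is `CC(=O)OC[c:9]1[cH:6][cH:8][cH:2][c:3](C#N)[c:4]1C#N`: a new six-membered benzene ring of C9, C6, C8, C2, C3 and C4, with the acetoxymethyl group on C9, cyano groups on C4 and C3, and one hydrogen each on C2, C8 and C6.

Counted from the reactant at its lowest located minimum: electronic energies, gas phase, geometries from B3LYP-D3(BJ)/def2-SVP throughout. This step's barrier is 30.4 kcal/mol at B3LYP-D3(BJ)/def2-SVP and 37.0 kcal/mol at ωB97M-V/def2-TZVP: it moves by +6.6 kcal/mol. For that change the class's median is +6.6 kcal/mol over 112 steps computed alike; eight of ten lie between +5.8 kcal/mol and +7.9 kcal/mol; this step lies inside that span. A next step of this class computed alike: its barrier at B3LYP-D3(BJ)/def2-SVP plus the class's median, give or take 1.3 kcal/mol, is what to expect at ωB97M-V/def2-TZVP: it held in eight of ten or more of these steps. For this step too the sum came within the allowance: 37.0 kcal/mol, 0.0 kcal/mol from its barrier at ωB97M-V/def2-TZVP; without the median added the miss is 6.6 kcal/mol; this step is one of the 112 steps counted.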